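The bonds at stake in `C[B:7](C)[CH3:5].[O:9]=[CH:6][OH:4]>>[CH4:5].C[B:7](C)[O:9][CH:6]=[O:4]` are four: B7-O9 and C5-H4 form, B7-C5 and H4-O4 break. C6-O9 drops to a single bond and O4-C6 rises to a double bond in the same step. As drawn, from left to right, this step is a protonolysis of a carbon-boron bond by a carboxylic acid through a six-membered ring. C5 is a methyl carbon on boron, H4 is bonded to O4 of the acid, and O9 is the carbonyl oxygen of that acid.

The saddle point between these structures can be quoted as several numbers. How high is it in each kind of energy, and from which zero is it counted? Energies are given in electronic energy at ωB97M-V/def2-TZVP//B3LYP-D3(BJ)/def2-SVP in the gas phase, unless something else is named, and a barrier is counted from the separated molecules. The calculation arrives at a barrier in electronic energy above the separated molecules at ωB97M-V/def2-TZVP//B3LYP-D3(BJ)/def2-SVP in the gas phase that comes to 8.7 kcal/mol.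

Zero-point energy is the vibrational energy that a molecule keeps even in its lowest vibrational state. With that term the saddle point stands at a barrier in electronic energy with zero-point energy above the separated molecules at ωB97M-V/def2-TZVP//B3LYP-D3(BJ)/def2-SVP in the gas phase that comes to 9.1 kcal/mol. In terms of enthalpy the figure is a barrier in enthalpy above the separated molecules at ωB97M-V/def2-TZVP//B3LYP-D3(BJ)/def2-SVP in the gas phase that comes to 7.7 kcal/mol. Free energy is the next kind, and here going from electronic energy to free energy (harmonic, 1 atm) at B3LYP-D3(BJ)/def2-SVP in the gas phase raises the barrier, counted from the separated molecules, by 14.5 kcal/mol. That barrier is a barrier in free energy (harmonic, 1 atm) above the separated molecules at ωB97M-V/def2-TZVP//B3LYP-D3(BJ)/def2-SVP in the gas phase that comes to 23.2 kcal/mol. The treatment of low modes comes next, and the calculation places a barrier in free energy (low modes after Grimme, 1 atm) above the separated molecules at ωB97M-V/def2-TZVP//B3LYP-D3(BJ)/def2-SVP in the gas phase that comes to 22.6 kcal/mol. The other standard state comes with a barrier in free energy (harmonic, 1 M) above the separated molecules at ωB97M-V/def2-TZVP//B3LYP-D3(BJ)/def2-SVP in the gas phase that comes to 21.3 kcal/mol and a barrier in free energy (low modes after Grimme, 1 M) above the separated molecules at ωB97M-V/def2-TZVP//B3LYP-D3(BJ)/def2-SVP in the gas phase that comes to 20.7 kcal/mol.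

All of these barriers start from the separated molecules. From where is the barrier counted once the partners have met? The two partners form a complex, and that complex is a second zero. Taken from the complex, the step has a barrier in electronic energy above the complex of the two partners at ωB97M-V/def2-TZVP//B3LYP-D3(BJ)/def2-SVP in the gas phase that comes to 13.7 kcal/mol. From the same complex the free-energy count stands at a barrier in free energy (low modes after Grimme, 1 M) above the complex of the two partners at ωB97M-V/def2-TZVP//B3LYP-D3(BJ)/def2-SVP in the gas phase that comes to 12.6 kcal/mol. Counted from the complex of the two partners the barrier in electronic energy at B3LYP-D3(BJ)/def2-SVP in the gas phase is 8.1 kcal/mol higher than counted from the separated molecules. One caution: in a basis of this size each partner borrows the other's basis functions once the two are close, which lowers the complex and the transition state by a few kcal/mol against the separated molecules (basis-set superposition).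

The path has a -24.1 kcal/mol reaction energy in electronic energy between the minima at the two ends of the path at ωB97M-V/def2-TZVP//B3LYP-D3(BJ)/def2-SVP in the gas phase. The step shows a -24.2 kcal/mol reaction energy in electronic energy between the minima at the two ends of the path at B3LYP-D3(BJ)/def2-SVP in the gas phase.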